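The structures as drawn, `C[C@@H:9]([C:5](c1ncco1)=[O:3])[Si:4](C)(C)C>>C/[CH:9]=[C:5](/c1ncco1)[O:3][Si:4](C)(C)C`, put a methyl group, a hydrogen and a trimethylsilyl group on C9, with the carbonyl carbon C5 as its fourth neighbour. The step drawn here, read from left to right, is a 1,3-shift of a silyl group from carbon to oxygen.

The reactant, `C[C@@H:9]([C:5](=[O:3])c1ncco1)[Si:4](C)(C)C`, is a ketone: C5 carries a double bond to O3 and stands between C9 and an oxazole ring. That ring has five members, one nitrogen and one oxygen among them. The ring carbon lying between these two heteroatoms is the one attached to the carbonyl carbon. Si4 bears three methyl groups, and its fourth bond runs to C9. With its four different neighbours, C9 is a stereocentre, and the reactant is drawn with one defined configuration there. O3 has C5 as its sole neighbour in the reactant.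

Four bonds change across the step. Si4-O3 forms as a new bond, and Si4-C9 breaks. C9-C5 rises to a double bond, and C5-O3 drops to a single bond. In the product, `C/[CH:9]=[C:5](\[O:3][Si:4](C)(C)C)c1ncco1`, O3 bears the trimethylsilyl group, and C5 bears O3 and the oxazole ring. C9 now has three neighbours: C5, its methyl group and its hydrogen. The stereocentre of the reactant is gone, and the new double bond is drawn with a defined geometry, the methyl group on C9 and O3 standing on the same side of it. The oxazole ring and the three methyl groups on Si4 are drawn alike on both sides of the reaction.

Counted from the reactant at its lowest located minimum: electronic energies, gas phase, geometries from B3LYP-D3(BJ)/def2-SVP throughout. This step's barrier reads 39.0 kcal/mol at B3LYP-D3(BJ)/def2-SVP and 35.7 kcal/mol at ωB97M-V/def2-TZVP, a move by -3.3 kcal/mol. Over 83 steps of the class, computed alike, that change has a median of -3.5 kcal/mol; its middle eight tenths run from -4.1 kcal/mol to -2.8 kcal/mol: this step lies inside that span. Add the class's median to a barrier at B3LYP-D3(BJ)/def2-SVP: in eight of ten or more of these steps the sum lay within 0.7 kcal/mol of the barrier at ωB97M-V/def2-TZVP; on a next step of the class allow for as much. For this step too the sum came within the allowance: 35.5 kcal/mol, 0.2 kcal/mol from its barrier at ωB97M-V/def2-TZVP; with nothing added the two barriers lie 3.3 kcal/mol apart; this step is itself among the 83 steps counted.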